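`Fc1ccc(/[CH:8]=[CH:4]/[CH2:9][N:1]=[N+:5]=[N-:3])cc1`

A: A fluorophenyl ring sits on C8, C8 is double-bonded to C4, and C9 is a methylene carbon carrying the azide through N1, with N5 in the middle and N3 at the terminal position: `Fc1ccc(/[CH:8]=[CH:4]/[CH2:9][N:1]=[N+:5]=[N-:3])cc1>>Fc1ccc([C@H:8]([N:3]=[N+:5]=[N-:1])[CH:4]=[CH2:9])cc1`.

B: And the right-hand side?

A: C8 keeps the ring and now carries the azide through N3, while C4 and C9 make a vinyl group.

A: The step drawn here, read from left to right, is a [3,3]-sigmatropic shift of an allylic azide (Winstein rearrangement).

B: Which bonds have to change?

A: N3-C8 forms and N1-C9 breaks. C9-C4 rises to a double bond, and C4-C8 drops to a single bond.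

B: C8 is the ring-bearing carbon, C9 the methylene end. What lengths do the two reacting bonds have at the saddle point?

A: The ends of the path carry N1-C9 measuring 1.48 Å at the reactant end of the path and N3-C8 measuring 1.48 Å at the product end of the path. The optimised structure in between has 2.14 Å for N3-C8 and 2.26 Å for N1-C9 at the transition state. For what comes next, the charges are IAO charges and the bond orders are of Wiberg's kind, in the IAO basis, at B3LYP-D3(BJ)/def2-SVP.

B: How far has each bond come, and which one changes earlier along the path?

A: N3-C8 stands at 35% of its change in bond order at the transition state, and N1-C9 stands at 72% of its change in bond order. As for the sequence, along the path N1-C9 changes before N3-C8.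

B: Where does the saddle point lie, and how many stages does the path have?

A: The transition state is central, and the path has a single stage.

B: Which way does charge shift on the two atoms that join, N3 and C8?

A: The calculation has -0.19 e on N3 at the reactant end of the path and then -0.33 e on N3 at the transition state. For the carbon partner the pair is -0.13 e on C8 at the reactant end of the path and -0.03 e on C8 at the transition state.

B: How high is the climb?

A: The level is ωB97M-V/def2-TZVP//B3LYP-D3(BJ)/def2-SVP in the gas phase and the energies are given in enthalpy, unless something else is named; a barrier is counted from the reactant at its lowest located minimum. That climb comes out as a barrier of 26.1 kcal/mol in enthalpy above the reactant at its lowest located minimum at ωB97M-V/def2-TZVP//B3LYP-D3(BJ)/def2-SVP in the gas phase.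

B: And where does the step end?

A: It ends with a 2.1 kcal/mol reaction energy in enthalpy between the separate, relaxed molecules of the two sides at ωB97M-V/def2-TZVP//B3LYP-D3(BJ)/def2-SVP in the gas phase.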